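`CCC(=O)[N-:2][N+:4](C)=[CH2:1].C[C:8]#[C:7]CO`

Bonds to keep track of here: C1-C7, N2-C8, C1-N4, C7-C8. The drawing they come from: `CCC(=O)[N-:2][N+:4](C)=[CH2:1].C[C:8]#[C:7]CO>>CCC(=O)[N:2]1[N:4](C)[CH2:1][C:7](CO)=[C:8]1C`. As drawn, from left to right, this step is a 1,3-dipolar cycloaddition of an azomethine imine to an alkyne.

Left side, two molecules. The azomethine imine is an open chain. N2 has the formal minus charge and carries a propanoyl group, bonded through its carbonyl carbon. N2 is also bonded to N4, which has the formal plus charge, a methyl group and a double bond to C1, a methylene end. The alkyne is an internal one, with C7 and C8 joined by the triple bond. A methyl group sits on C8 and a hydroxymethyl group on C7.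

Right side, one molecule with no formal charges, built on a five-membered ring of two nitrogens and three carbons. C1-C7 and N2-C8 are the new bonds, and both form in this one step. No bond breaks outright. C1-N4 drops to a single bond. C7-C8 drops to a double bond, the one double bond of the ring. Inside the ring, N2 stands between N4 and C8, and C1 stands between N4 and C7.

Reaction energies are differences between the separate, relaxed molecules of the two sides; the comparison is of electronic energies in the gas phase; one set of geometries, optimised at B3LYP-D3(BJ)/def2-SVP, serves both levels. From B3LYP-D3(BJ)/def2-SVP to ωB97M-V/def2-TZVP this step's reaction energy goes from -65.2 kcal/mol to -64.2 kcal/mol; that is a shift of +1.0 kcal/mol. In this class, with 137 steps counted, the median shift is +1.7 kcal/mol, with eight of ten between +0.7 kcal/mol and +2.8 kcal/mol; among those counted, this step lies inside that span. For a further step of this class, its reaction energy at B3LYP-D3(BJ)/def2-SVP plus 1.7 kcal/mol stands for the one at ωB97M-V/def2-TZVP; 1.1 kcal/mol is the margin, that span's farthest reach from its median; the margin tells how well the one level can stand in for the other in this class, not how accurate either is. Worked on this step, -65.2 kcal/mol plus 1.7 kcal/mol makes -63.5 kcal/mol; the value computed at ωB97M-V/def2-TZVP is -64.2 kcal/mol; the difference, 0.7 kcal/mol, is inside the margin.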